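The ring of atoms in which the bonds change has six members at the transition state, and all six can be picked out of the reaction as drawn: `C[C:8](=[CH2:9])[C:3](C)=[O:2].C1C[CH:1]=[CH:4]1>>C[C:8]1=[C:3](C)[O:2][C@@H:1]2CC[C@@H:4]2[CH2:9]1`. Four of them come from the enone `[CH2:9]=[C:8](C)[C:3](C)=[O:2]`: O2, C3, C8 and C9. The other two, C1 and C4, are the alkene carbons of cyclobutene, `C1=CCC1`.

Read the enone from one end. C9 is a methylene end, doubly bonded to C8. C8 carries a methyl group and is singly bonded to C3. C3 carries the second methyl group and is doubly bonded to O2. The chain is therefore a carbon-carbon double bond and a carbon-oxygen double bond joined through one single bond, and its two ends, C9 and O2, are the atoms that take up new bonds. A synthetic chemist reads this as the four-atom part of a hetero-Diels-Alder reaction, with cyclobutene supplying the two-atom part. In cyclobutene, C1 and C4 are alike as drawn: each carries one hydrogen and one ring methylene, so either carbon can take the oxygen.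

Two bonds form, C9-C4 and O2-C1, and nothing breaks outright. The other four bonds among these atoms change order in the same step: C9-C8 drops to a single bond, C3-O2 drops to a single bond, C4-C1 drops to a single bond, and C8-C3 rises to a double bond. The product, `C[C:8]1=[C:3](C)[O:2][C@@H:1]2CC[C@@H:4]2[CH2:9]1`, is a six-membered ring holding one oxygen. Its one carbon-carbon double bond lies between the two methyl-bearing carbons, C3 and C8, and the ring is fused along C4-C1 to the four-membered ring that came in with cyclobutene. The saddle point between the two sides has the exo shape.

Energies are electronic, at B3LYP-D3(BJ)/def2-SVP; the barrier is counted from the complex of the two partners; each number in a solvent rests on single points at the gas-phase geometries and is set against the gas phase; 0.5 kcal/mol or less counts as about the same. The calculation gives this step a barrier of 21.6 kcal/mol in the gas phase. In acetonitrile the conductor-like model raises the barrier by 0.8 kcal/mol and SMD raises it by 0.6 kcal/mol. In toluene the conductor-like model raises the barrier by 0.4 kcal/mol and SMD raises it by 0.1 kcal/mol: both count as about the same as in the gas phase. Acetonitrile and toluene leave the barrier about where the other does, 0.4 kcal/mol apart, both in the conductor-like model. Charges are IAO charges. The labelled atoms are O2, C3, C8, C9, C4 and C1 of the reaction as drawn, and at them C9-C4 and O2-C1 form, C8-C3 rises to a double bond, and C9-C8, C3-O2 and C4-C1 each drop to a single bond. At the transition state the labelled atoms bear 0.16 e less charge, signs aside, than at the reactant end of the path. Of every 100 steps computed alike whose labelled atoms bear over 0.10 e less charge, signs aside, at the transition state, acetonitrile in the conductor-like model lowers the barrier in 31, leaves it about the same in 35 and raises it in 34: this step is one of the 34 with the higher barrier; in SMD acetonitrile raises this step's barrier.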